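A: On seeing `C[C:4](C)=[N:8][N:5]=[C:9](N)N`, the forecaster thought of a thermal ring closure of a conjugated chain of four atoms. As drawn, C4 is doubly bonded to N8. N8 is singly bonded to N5. N5 is doubly bonded to C9, which bears two amino groups, while C4 bears two methyl groups.

B: And the product is `CC1(C)N=NC1(N)N`, a ring of four atoms. What has to happen along the chain?

A: C9-C4 forms. C9-N5 drops to a single bond. N5-N8 rises to a double bond. C4-N8 drops to a single bond.

B: How did the forecaster get from there to a barrier?

A: The forecaster reasoned that the small ring with its nitrogen-nitrogen double bond would be costly to build. It reasoned that the open chain would give up its conjugation, and that the amino groups on C9 would give up their delocalisation into the neighbouring double bond. The product was therefore expected to lie above the reactant, and the barrier was expected to exceed that of an ordinary diene closure.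

B: And the look of the transition state?

A: The forecaster argued that an energetically costly closure should have a transition state like the product. It expected the two carbon ends to stand closer than a mere contact, yet longer than a finished single bond.

B: Then the geometry of the saddle point comes next. Where do the ends stand?

A: The calculation gives C9-C4 at 2.10 Å at the transition state, and the closed ring has C9-C4 at 1.59 Å at the product end of the path.

B: A distance alone does not tell how much bond there is.

A: For that, the charges are IAO charges and the bond orders are of Wiberg's kind, in the IAO basis, at B3LYP-D3(BJ)/def2-SVP. The calculation finds a C9-C4 bond order of 0.42 at the transition state, next to an N5-N8 bond order of 1.63. On progress, C9-C4 has made 43% of its change in bond order, and along the path the bonds change in one stage.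

B: Now the energies. What is the convention?

A: Throughout, energies are given in electronic energy at ωB97M-V/def2-TZVP//B3LYP-D3(BJ)/def2-SVP in the gas phase, unless something else is named, and a barrier is counted from the minimum at the reactant end of the path. The calculation gives a reaction energy of 29.3 kcal/mol in electronic energy between the minima at the two ends of the path at ωB97M-V/def2-TZVP//B3LYP-D3(BJ)/def2-SVP in the gas phase.

B: And the climb, across the methods?

A: According to the calculation, the same saddle point gives a barrier in electronic energy above the minimum at the reactant end of the path in the gas phase of 65.4 kcal/mol at B3LYP-D3(BJ)/def2-SVP, 65.8 kcal/mol at M06-2X/def2-TZVP and 63.4 kcal/mol at ωB97M-V/def2-TZVP.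

B: Take the guesses one at a time, starting with the distance.

A: On the length, the blind forecast of 2.12 Å for C9-C4 at the transition state came out 0.02 Å too long, which counts as a hit.

B: The position along the path?

A: Here the blind forecast that the transition state would be late does not hold: the transition state is central.

B: And the height?

A: On the barrier, the blind forecast of 49.0 kcal/mol for the barrier in electronic energy above the minimum at the reactant end of the path at ωB97M-V/def2-TZVP//B3LYP-D3(BJ)/def2-SVP in the gas phase came out 14.4 kcal/mol too low.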